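From the drawing, `CCC/[C:7](C)=[S+:5]/[O-:6].C[C:1]#[C:8]c1ncco1>>CCC[C@:7]1(C)[S:5][O:6][C:1](C)=[C:8]1c1ncco1`, the bonds to make and break: C7-C8 and O6-C1 are the two new bonds, and the remaining changes are drops in bond order. The step drawn here, read from left to right, is a 1,3-dipolar cycloaddition of a sulfine (a thiocarbonyl oxide) to an alkyne.

Going through the partners, for my own later reference. The sulfine `CCC/[C:7](C)=[S+:5]/[O-:6]` has its carbon, C7, double-bonded to S5. S5 carries the positive formal charge, and O6, singly bonded to S5, carries the negative one. The three-atom unit runs C7, S5, O6, with carbon and oxygen as its two ends. C7 bears a propyl chain and a methyl group, and S5 and O6 have no further substituents.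

The alkyne `C[C:1]#[C:8]c1ncco1` has its triple bond between C1 and C8, and the two ends are substituted differently. C1 bears a methyl group. C8 bears an oxazole, a ring of five atoms with one nitrogen and one oxygen in it, joined to C8 through the ring carbon that stands between those two heteroatoms. So the ring's nitrogen and oxygen both sit two bonds from C8.

Now the pairing as drawn. C7 joins C8, and O6 joins C1. The sulfine carbon with its propyl and methyl groups therefore ends up bonded to the alkyne carbon with the oxazole, and the sulfine oxygen ends up on the alkyne carbon with the methyl group.

In the product `CCC[C@:7]1(C)[S:5][O:6][C:1](C)=[C:8]1c1ncco1`, C7-S5 drops to a single bond and C8-C1 drops to a double bond. The link between S5 and O6 is drawn single on both sides, so the drawing shows nothing happening there. Both formal charges are gone, and the product is drawn neutral.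

The new ring runs C7, S5, O6, C1, C8 and back to C7, five atoms in all. C7 now has four different neighbours (propyl chain, methyl group, S5, C8) and is drawn as a stereocentre. C8 keeps the oxazole and C1 keeps its methyl group, one on each end of the ring's double bond.

At the saddle point the reacting atoms form a ring of five atoms.

Counted from the complex of the two partners, the energies are electronic, at B3LYP-D3(BJ)/def2-SVP in the gas phase; how far a bond has come is measured by the share made of its change in Wiberg bond order from end to end of the path. This step's barrier is 21.8 kcal/mol and its reaction energy -52.8 kcal/mol. The saddle point has C7-C8 at 2.37 Å (bond order 0.26) and O6-C1 at 2.00 Å (bond order 0.36). On the mean the two forming bonds have come 30% of their way at the saddle point; the 405 steps of its class computed alike show a median of 30%, eight of ten between 28% and 31%: this step lies at that median. Cut in two at their median reaction energy, -57.5 kcal/mol, these steps part so: the more downhill half has its saddle points at a median of 29%, the other half at 30%: in this class the two halves do not part clearly; this step is of the less downhill half. Beside two other classes computed alike, from the most downhill on, each with its median reaction energy and the median of how far the bonds have come at its saddle points: this step's class, 405 steps: -57.5 kcal/mol, 30%; a six-electron ring closure of a dienylketene to a cyclohexa-2,4-dienone, 94 steps: -28.2 kcal/mol, 28%; a Chugaev elimination, 42 steps: +2.6 kcal/mol, 45%. A basis as small as def2-SVP describes oxidised sulfur poorly. With the geometries unchanged, a better level, ωB97M-V/def2-TZVP, gives this step a barrier of 28.1 kcal/mol and a reaction energy of -45.7 kcal/mol. At ωB97M-V/def2-TZVP the median reaction energy for this step's class would be about -50 kcal/mol in place of -57.5 kcal/mol.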